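What sits on the reacting atoms, before anything moves? In `O=[C:9]([CH3:7])[N-:8][Br:2]` the carbonyl carbon C9 carries the methyl group C7 and a doubly bonded oxygen, and the neighbouring nitrogen N8 carries the formal negative charge and the bromine Br2. The step as drawn is `O=[C:9]([CH3:7])[N-:8][Br:2]>>O=[C:9]=[N:8][CH3:7].[Br-:2]`. As drawn, from left to right, this step is a Hofmann rearrangement of an N-haloamide anion to an isocyanate and a halide ion.

Which bonds have to change? Comparing the two sides, C7-N8 forms, C7-C9 breaks and N8-Br2 breaks, and C9-N8 rises to a double bond. The methyl group thus exchanges a carbon neighbour for a nitrogen one, and bromine leaves as the ion.

What should that cost? The forecaster reasoned that a plain methyl group would be a poor migrating group. It reasoned that the methyl group would carry partial positive character with nothing nearby to stabilise it. The forecaster expected the weak, polarised nitrogen-bromine bond to let bromide go readily. It thought that the surrounding continuum would stabilise the emerging charge. The forecaster judged that these opposing effects would settle the height between them.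

And the overall energy change? The forecaster expected the products to lie below the anion. It reasoned that the isocyanate would be very stable and that bromide would be strongly solvated. It argued that a strong carbon-nitrogen double bond and a new carbon-nitrogen single bond would outweigh the loss of a weak nitrogen-bromine bond and a carbon-carbon single bond.

Before any figure is worth quoting, the terms of the count have to be fixed. Unless something else is named, an energy here is an electronic energy at ωB97M-V/def2-TZVP on geometries from B3LYP-D3(BJ)/ma-def2-SVP (with p functions on hydrogen) in a conductor-like polarizable continuum model of water, and a barrier is counted from the reactant at its lowest located minimum; the geometries were optimised in that medium too.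

How high, then, is the saddle point? The calculation arrives at a 19.9 kcal/mol barrier in electronic energy above the reactant at its lowest located minimum at ωB97M-V/def2-TZVP//B3LYP-D3(BJ)/ma-def2-SVP (with p functions on hydrogen) in a conductor-like polarizable continuum model of water. The blind forecast of 23.0 kcal/mol for the barrier in electronic energy above the reactant at its lowest located minimum at ωB97M-V/def2-TZVP//B3LYP-D3(BJ)/ma-def2-SVP (with p functions on hydrogen) in a conductor-like polarizable continuum model of water was 3.1 kcal/mol too high.

Is a bare electronic figure enough? Vibration enters through the zero-point energy, which brings an 18.3 kcal/mol barrier in electronic energy with zero-point energy above the reactant at its lowest located minimum at ωB97M-V/def2-TZVP//B3LYP-D3(BJ)/ma-def2-SVP (with p functions on hydrogen) in a conductor-like polarizable continuum model of water. The enthalpy of activation is the difference in heat content between the saddle point and the reactant at constant pressure. On that measure the calculation has an 18.5 kcal/mol barrier in enthalpy above the reactant at its lowest located minimum at ωB97M-V/def2-TZVP//B3LYP-D3(BJ)/ma-def2-SVP (with p functions on hydrogen) in a conductor-like polarizable continuum model of water. Free energy is the next question, and here stands a 17.7 kcal/mol barrier in free energy (harmonic, 1 atm) above the reactant at its lowest located minimum at ωB97M-V/def2-TZVP//B3LYP-D3(BJ)/ma-def2-SVP (with p functions on hydrogen) in a conductor-like polarizable continuum model of water. Do the low modes deserve a second look? Their treatment after Grimme brings a 17.7 kcal/mol barrier in free energy (low modes after Grimme, 1 atm) above the reactant at its lowest located minimum at ωB97M-V/def2-TZVP//B3LYP-D3(BJ)/ma-def2-SVP (with p functions on hydrogen) in a conductor-like polarizable continuum model of water. Which standard state is meant? Changing it brings a 17.7 kcal/mol barrier in free energy (harmonic, 1 M) above the reactant at its lowest located minimum at ωB97M-V/def2-TZVP//B3LYP-D3(BJ)/ma-def2-SVP (with p functions on hydrogen) in a conductor-like polarizable continuum model of water. Both changes at once bring a 17.7 kcal/mol barrier in free energy (low modes after Grimme, 1 M) above the reactant at its lowest located minimum at ωB97M-V/def2-TZVP//B3LYP-D3(BJ)/ma-def2-SVP (with p functions on hydrogen) in a conductor-like polarizable continuum model of water.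

Is the zero itself open to question? The path has an end of its own on the reactant side. Starting there brings a 19.9 kcal/mol barrier in electronic energy above the minimum at the reactant end of the path at ωB97M-V/def2-TZVP//B3LYP-D3(BJ)/ma-def2-SVP (with p functions on hydrogen) in a conductor-like polarizable continuum model of water.

Where does the step lead? The path ends with a -38.0 kcal/mol reaction energy in electronic energy between the minima at the two ends of the path at ωB97M-V/def2-TZVP//B3LYP-D3(BJ)/ma-def2-SVP (with p functions on hydrogen) in a conductor-like polarizable continuum model of water. The geometry level has a -41.0 kcal/mol reaction energy in electronic energy between the minima at the two ends of the path at B3LYP-D3(BJ)/ma-def2-SVP (with p functions on hydrogen) in a conductor-like polarizable continuum model of water. The separated molecules show a -35.6 kcal/mol reaction energy in electronic energy between the separate, relaxed molecules of the two sides at ωB97M-V/def2-TZVP//B3LYP-D3(BJ)/ma-def2-SVP (with p functions on hydrogen) in a conductor-like polarizable continuum model of water. The blind forecast of -36.0 kcal/mol for the reaction energy in electronic energy between the separate, relaxed molecules of the two sides at ωB97M-V/def2-TZVP//B3LYP-D3(BJ)/ma-def2-SVP (with p functions on hydrogen) in a conductor-like polarizable continuum model of water was 0.4 kcal/mol too low, which counts as a hit.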